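`C/[N+:8]([CH2-:7])=[CH:3]/[C:10](C)=[O:2].CO[C:1]#[CH:9]>>CO[C:1]1=[CH:9][C@H:3]([C:10](C)=[O:2])[N:8](C)[CH2:7]1`

`C/[N+:8]([CH2-:7])=[CH:3]/[C:10](C)=O.OC[C:1]#[CH:9]>>C[N:8]1[CH2:7][C:1](CO)=[CH:9][C@H:3]1[C:10](C)=O`

One class holds both reactions shown: taken from left to right as drawn, either one is a 1,3-dipolar cycloaddition of an azomethine ylide to an alkyne.

The single change between the two structures is the group on C1: a methoxy group in the methoxy member, a hydroxymethyl group in the hydroxymethyl member. On the left-hand side of each reaction stand two separate molecules. One is the azomethine ylide, the same in both members: N8 carries a methyl group, a positive formal charge and a double bond to C3, C7 is a methylene end with a negative formal charge, and C3 carries an acetyl group through C10. The other is a terminal alkyne with the triple bond C9-C1 and a hydrogen on C9. On the right-hand side stands one molecule, a five-membered ring of C1, C9, C3, N8 and C7, free of formal charges. The new bonds are C3-C9 and C7-C1. No pair of atoms is parted: C9-C1 is triple on the left and double on the right, and the link between N8 and C3 is double on the left and single on the right. C1 is an atom whose bonds change, and the varied group stands on it on both sides. In the methoxy member an oxygen is attached to C1; in the hydroxymethyl member a methylene carbon is attached there, with the hydroxyl oxygen one atom further off.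

The same structures, those optimised at B3LYP-D3(BJ)/def2-SVP, are used at both levels; reaction energies are ranked with their signs, the more negative being the lower, and not ranked at 1.0 kcal/mol or less apart; either member's reaction energy is a difference between the separate, relaxed molecules of the two sides: right-hand side less left-hand side; gas phase and electronic energy are common to the four reaction energies.

For the reaction energy at B3LYP/def2-SVP the calculation returns -71.9 kcal/mol for the methoxy member and -63.1 kcal/mol for the hydroxymethyl member; the difference comes to 8.8 kcal/mol, and the lower value belongs to the methoxy member.

The methoxy member has a reaction energy of -78.8 kcal/mol at B3LYP-D3(BJ)/def2-SVP, the hydroxymethyl member one of -70.3 kcal/mol; the difference comes to 8.5 kcal/mol, and the lower value belongs to the methoxy member.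

Subtracting the methoxy member's reaction energy from the hydroxymethyl member's gives the energy of a formal exchange: the hydroxymethyl member's reaction forwards, the methoxy member's backwards.

On going from B3LYP/def2-SVP to B3LYP-D3(BJ)/def2-SVP the reaction energy of the methoxy member shifts by -6.9 kcal/mol, the one of the hydroxymethyl member by -7.2 kcal/mol; that takes the difference from +8.8 kcal/mol to +8.5 kcal/mol: a change of 0.3 kcal/mol.

The count for this class covers 545 pairs built from 374 reactions: signs aside, the median is 7.2 kcal/mol for a reaction energy's shift and 0.6 kcal/mol for a difference's change, and 1.1 kcal/mol bounds the change in eight pairs out of ten; for the 483 pairs that can be ranked at B3LYP/def2-SVP, the ranking at B3LYP-D3(BJ)/def2-SVP is the same in 462, reversed in none and too close to call in 21; this pair was itself counted.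

On a further pair from this class, take the difference as it stands at B3LYP/def2-SVP and use that value at B3LYP-D3(BJ)/def2-SVP: eight pairs out of ten stay within 1.1 kcal/mol; the lower member stays the lower in 462 of 483 pairs that can be ranked; one reaction energy alone shifts by 7.2 kcal/mol in the median, at least double the 0.6 kcal/mol of a difference; the accuracy of either level is not what these counts test.

This pair's own difference changes by 0.3 kcal/mol between the two settings, within the rule's 1.1 kcal/mol; the methoxy member stays the lower member, at B3LYP/def2-SVP and at B3LYP-D3(BJ)/def2-SVP.

How often such an estimate holds was counted on some computed cases of the class; for further cases it may hold less often.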